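Question: which atoms of these two molecules join, and what barrier does the step carry?

The structures as drawn are `COC(=O)C[N+:6](=[CH2:4])[O-:1].COC[C:2]#[N:7]>>COC[C:2]1=[N:7][CH2:4][N:6](CC(=O)OC)[O:1]1`, and the groups on and next to the reacting atoms can be read straight from them. As drawn, from left to right, this step is a 1,3-dipolar cycloaddition of a nitrone to a nitrile.

The nitrone `[CH2:4]=[N+:6]([O-:1])CC(=O)OC` offers three reacting atoms in a row. C4 is a bare methylene end: it bears two hydrogens and a double bond to N6. N6 carries a formal positive charge, and its third substituent is a methylene group bearing a methyl ester. O1 is bonded to N6 alone and carries a formal negative charge. The nitrile `COC[C:2]#[N:7]` offers two reacting atoms. C2 bears a methoxymethyl group and a triple bond to N7. N7 is the terminal atom and bears no further group.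

Two bonds form between the molecules: C4-N7 joins the methylene end of the nitrone to the nitrogen of the nitrile, and O1-C2 joins the oxygen of the nitrone to the carbon of the nitrile. In the same step C4-N6 drops to a single bond, and N7-C2 drops from a triple to a double bond. N6-O1 is drawn as a single bond on both sides of the arrow.

The product `COC[C:2]1=[N:7][CH2:4][N:6](CC(=O)OC)[O:1]1` holds a new ring of five atoms, with O1, C2, N7, C4 and N6 in that order around it. C2 bears the methoxymethyl group outside the ring, C4 is a ring methylene between the two nitrogens, and N6 keeps its ester arm and carries no formal charge, as does O1.

Counted from the separated molecules; in this class two molecules meet at the saddle point; all at B3LYP-D3(BJ)/def2-SVP in the gas phase, the geometries and harmonic frequencies too. Vibrations keep half a quantum each even at absolute zero: the zero-point energy; its change on the way to the saddle point goes into the barrier. This reaction's barrier: 3.3 kcal/mol in electronic energy, 5.1 kcal/mol with zero-point energy; the correction is +1.8 kcal/mol. 49 reactions counted for the class: a median correction of +1.5 kcal/mol, four in five between +1.1 kcal/mol and +1.7 kcal/mol. A margin of 0.4 kcal/mol around the electronic barrier plus 1.5 kcal/mol took in at least four in five of these reactions: keep it for a further reaction. Here: 3.3 kcal/mol plus 1.5 kcal/mol makes 4.8 kcal/mol, against 5.1 kcal/mol computed: 0.3 kcal/mol apart, inside the margin.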